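What barrier, what lengths of the two breaking bonds and what kind of transition state belong to the step below? The forecaster could see the structures, the bonds that change, the level and the medium, and it could see no number from the calculation. The step is `N#C[S@:4]([S:2][CH3:7])=[O:5]>>[CH2:7]=[S:2].N#C[S:4][OH:5]`.

The step drawn here, read from left to right, is a syn elimination of a thiosulfinate over five centres, giving a thiocarbonyl compound and a sulfenic acid.

The drawing gives the connections. C7 is the methyl carbon on S2 and carries H7. S2 is bonded to S4, and S4 bears O5 and the cyano group, so H7 and O5 stand at the two ends of a short chain of atoms. H7-O5 forms, while H7-C7 and S2-S4 break. C7-S2 rises to a double bond, and S4-O5 drops to a single bond. At the transition state the reacting atoms H7, C7, S2, S4 and O5 form a ring of five atoms.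

From the structures alone, the forecaster reasoned that the cyano group on S4 would weaken a sulfur-sulfur bond that was already soft and long. It expected that group to make the sulfinyl fragment a good leaving group, and it concluded that the sulfur-sulfur cleavage should be well advanced at the transition state. The forecaster argued that the same group would reduce the basicity of O5, and it reasoned that hydrogen transfer would have to be fairly far along before the oxygen could hold the proton. The forecaster thought that the unactivated methyl hydrogens and the high-energy thiocarbonyl product would push the transition state toward the product side. It expected these two features to raise the barrier as well. The weak sulfur-sulfur bond and the cyano activation should lower the barrier, and the unstable product should partly offset that. The forecaster concluded that the transition state would be central, and it guessed a figure for the barrier and a length for each of H7-C7 and S2-S4.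

Now the calculation. Throughout, energies are given in electronic energy at ωB97M-V/def2-TZVP//B3LYP-D3(BJ)/def2-SVP in the gas phase, unless something else is named, and a barrier is counted from the reactant at its lowest located minimum. For the step as drawn, the calculation has a reaction energy in electronic energy between the separate, relaxed molecules of the two sides at ωB97M-V/def2-TZVP//B3LYP-D3(BJ)/def2-SVP in the gas phase that comes to 17.5 kcal/mol. For the climb to the transition state it finds a 28.7 kcal/mol barrier in electronic energy above the reactant at its lowest located minimum at ωB97M-V/def2-TZVP//B3LYP-D3(BJ)/def2-SVP in the gas phase. The blind forecast of 27.0 kcal/mol for the barrier in electronic energy above the reactant at its lowest located minimum at ωB97M-V/def2-TZVP//B3LYP-D3(BJ)/def2-SVP in the gas phase was 1.7 kcal/mol too low, which counts as a hit.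

Next the geometry, starting with the carbon-hydrogen bond. The path opens with an H7-C7 distance of 1.10 Å at the reactant end of the path and reaches an H7-C7 distance of 1.36 Å at the transition state. The forecast of 1.40 Å for H7-C7 was 0.04 Å too long, which counts as a hit. The sulfur-sulfur bond starts from an S2-S4 distance of 2.19 Å at the reactant end of the path and stands at an S2-S4 distance of 2.62 Å at the transition state. The forecast of 2.65 Å for S2-S4 was 0.03 Å too long, which counts as a hit. For the forming bond, the transition state has an H7-O5 distance of 1.25 Å, and the path ends with an H7-O5 distance of 0.98 Å at the product end of the path.

The electronic side of the saddle point comes next, and charges are IAO charges and bond orders are Wiberg bond orders in the IAO basis, at B3LYP-D3(BJ)/def2-SVP. Charges at the two sulfinyl atoms include S4 with a charge of 1.05 e at the reactant end of the path and S4 with a charge of 0.77 e at the transition state. Beside them stand O5 with a charge of -0.76 e at the reactant end of the path and O5 with a charge of -0.62 e at the transition state. The migrating atom appears as H7 with a charge of 0.17 e at the reactant end of the path and H7 with a charge of 0.25 e at the transition state.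

The shared hydrogen stands between a bond order of 0.45 for H7-C7 and a bond order of 0.43 for H7-O5. The bond order of H7-C7 at the transition state, 0.45, is larger than that of S2-S4, 0.36. The heavy-atom frame shows a bond order of 1.42 for C7-S2 at the transition state and a bond order of 1.11 for S4-O5.

Measured from end to end of the path, H7-C7 stands at 54% of its change in bond order, H7-O5 stands at 52% of its change in bond order and S2-S4 stands at 56% of its change in bond order. The three forming and breaking bonds have made 54% of their change in bond order on average. H7-O5, H7-C7 and S2-S4 are about equally far along at the transition state. Along the path H7-C7 and H7-O5 change together. Along the path the bonds change in one stage. As for the look of the saddle point, the blind forecast that the transition state would be central holds: this is a central transition state.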